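`C[C:3]#[N+:2][O-:5].CC(C)N(C)[C:9]#[N:6]>>CC(C)N(C)[c:9]1[o:5][n:2][c:3](C)[n:6]1`

`C[C:3]#[N+:2][O-:5].CCN(C)[C:9]#[N:6]>>CCN(C)[c:9]1[o:5][n:2][c:3](C)[n:6]1`

One class holds both reactions shown: taken from left to right as drawn, either one is a 1,3-dipolar cycloaddition of a nitrile oxide to a cyano group.

Both the isopropyl member and the ethyl member start from the same nitrile oxide: C3 carries a methyl group and is triply bonded to N2, and N2, with a formal positive charge, is bonded to O5, with a formal negative charge. The second molecule on each left-hand side has a cyano group, C9 triply bonded to N6, attached through C9 to an amino nitrogen that also bears a methyl group. Each right-hand side is a single molecule, a five-membered ring running from C9 through O5, N2, C3 and N6 back to C9, with no formal charges. Two bonds are new on the right-hand side: C3-N6 forms and O5-C9 forms. No pair of bonded atoms comes apart; C3-N2 and N6-C9 are drawn triple on the left-hand side and double in the ring. The one group that is changed stands on the amino nitrogen: an isopropyl group in the isopropyl member, an ethyl group in the ethyl member. On neither side is this group bonded to an atom whose bonds change; the amino nitrogen stands between it and C9.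

What is compared throughout is the reaction energy at B3LYP-D3(BJ)/def2-SVP in the gas phase; either member's reaction energy is a difference between the separate, relaxed molecules of the two sides: right-hand side less left-hand side; which member has the lower, that is the more negative, reaction energy is said only for differences above 1.0 kcal/mol; structures are not part of the comparison: reactants and products are those of B3LYP-D3(BJ)/def2-SVP, and so are the harmonic frequencies; each free energy is that of ideal gases at 1 atm and 298.15 K; two molecules end as one in both reactions: translation and rotation are given up for vibration, a loss of entropy that the free energy counts and the electronic energy does not.

The isopropyl member's reaction energy in electronic energy amounts to -63.5 kcal/mol, the ethyl member's to -64.8 kcal/mol: a difference of 1.3 kcal/mol, and the ethyl member lies lower.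

The reaction energies in free energy are -46.7 kcal/mol (the isopropyl member) and -47.6 kcal/mol (the ethyl member): a difference of 0.9 kcal/mol, too close to call.

The difference, the ethyl member's reaction energy less the isopropyl member's, is what a formal exchange would cost or give: the ethyl member's reaction forwards together with the isopropyl member's backwards.

As the kind of energy changes, the isopropyl member's reaction energy shifts by +16.8 kcal/mol, the ethyl member's by +17.2 kcal/mol: the difference goes from -1.3 kcal/mol to -0.9 kcal/mol, a change of 0.4 kcal/mol.

In this class, where 60 pairs of 45 reactions are counted, the median shift of a reaction energy is 17.7 kcal/mol in size, the median change of a difference 0.5 kcal/mol; eight in ten differences change by 1.3 kcal/mol or less; for the 39 pairs that can be ranked in electronic energy, the ranking in free energy is the same in 31, reversed in none and too close to call in 8; the pairs counted for the class include this pair.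

In the case of one more pair from this class, take the difference in free energy to be its value in electronic energy: within 1.3 kcal/mol of that value eight times out of ten; the ranking is kept in 31 of 39 ranked pairs; for a single reaction energy the median shift is 17.7 kcal/mol: at least twice a difference's 0.5 kcal/mol; whether the harmonic treatment is right in itself, these counts do not say.

In this pair the difference changes by 0.4 kcal/mol, within the rule's 1.3 kcal/mol; the ethyl member lies lower in electronic energy, while in free energy no lower member can be named.

How often such an estimate holds was counted on some computed cases of the class; for further cases it may hold less often.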